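The alcohol `[OH:7][CH2:3]C(F)F` carries a difluoromethyl group on its alcohol carbon C3, which also bears H3 and the hydroxyl group O7-H7. The ketone `C[C:9](=[O:4])c1c(F)c(F)c(F)c(F)c1F` has a methyl group and a pentafluorophenyl ring on its carbonyl carbon C9, and O4 is the carbonyl oxygen. With labels on the reacting atoms, the step is drawn as `FC(F)[CH2:3][OH:7].C[C:9](c1c(F)c(F)c(F)c(F)c1F)=[O:4]>>FC(F)[CH:3]=[O:7].C[C@H:9](c1c(F)c(F)c(F)c(F)c1F)[OH:4]`.

The step drawn here, read from left to right, is an uncatalysed transfer of two hydrogens from an alcohol to a carbonyl group.

As drawn, H3 passes from C3 to C9, and H7 passes from O7 to O4. The structures call for two new bonds, H3-C9 and H7-O4, and for the loss of H3-C3 and O7-H7; C3-O7 rises to a double bond and C9-O4 drops to a single bond.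

The forecaster reasoned that the difluoromethyl group would make H3 a poorer hydride than in a simple alcohol. It expected the pentafluorophenyl ring to make C9 a strong hydride acceptor. The forecaster judged that the hydride part would dominate the cost. It reasoned that moving two hydrogens at once would be expensive, and from this the forecaster inferred a value for the barrier. On the sequence, H7-O4 should tighten while H3 was still distant from C9, so that H7-O4 would form before O7-H7 let go. The forecaster argued that the adjacent fluorines would destabilise the aldehyde, so the step would be uphill and the transition state late. One continuous descent through a single transition state, with no intermediate plateau, was also expected.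

From here on, what follows is electronic energy at B3LYP-D3(BJ)/def2-SVP in the gas phase, with each barrier counted from the complex of the two partners, wherever nothing else is named. By bond order is meant the Wiberg bond order in the IAO basis.

Where does the transition state lie? The transition state is reached at 42% of the stretch of the path in which the bonds change. The atoms to look at there are H3 and H7: at 42% of the stretch of the path in which the bonds change, the electronic energy at B3LYP-D3(BJ)/def2-SVP in the gas phase is 36.1 kcal/mol above the complex of the two partners, with H3-C9 at 1.37 Å (bond order 0.44), H7-O4 at 1.11 Å (0.53), H3-C3 at 1.33 Å (0.47), O7-H7 at 1.29 Å (0.34).

The climb to this saddle point comes to a 42.2 kcal/mol barrier at ωB97M-V/def2-TZVP//B3LYP-D3(BJ)/def2-SVP in the gas phase, in electronic energy, above the complex of the two partners, beside a 36.1 kcal/mol barrier at B3LYP-D3(BJ)/def2-SVP in the gas phase, in electronic energy, above the complex of the two partners. The blind forecast of 36.0 kcal/mol for the barrier in electronic energy above the complex of the two partners at B3LYP-D3(BJ)/def2-SVP in the gas phase proved 0.1 kcal/mol too low, which counts as a hit. For the place of the saddle point on the way, the blind forecast that the transition state would be late does not hold: the four forming and breaking bonds have made 55% of their change in bond order at the transition state, on average: by that measure (under 40% early, over 60% late) it is central; where it lies on the way, in per cent of the stretch, is another measure.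

Do the bonds change together or one after the other? Along the path H7-O4 and H3-C9 change together. The two are thus more closely in step than in the forecast, which had H7-O4 tightening while H3 was still distant from C9. Both bonds at H7 come next: H7-O4 has made half of its change by 38% of the stretch of the path in which the bonds change, and O7-H7 has made half of its change by 39% of that stretch. At the transition state, H7-O4 and O7-H7 are about equally far along. As for the sequence of H7-O4 and O7-H7, the blind forecast that H7-O4 would change before O7-H7 along the path stays open: the calculation does not settle it.

The forecast that the path would run in one stage holds: the path runs in one stage.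

The bonds to look at next are H3-C3 and O7-H7: at 99% of the stretch of the path in which the bonds change, the electronic energy at B3LYP-D3(BJ)/def2-SVP in the gas phase is 22.3 kcal/mol above the complex of the two partners, with H3-C9 at 1.11 Å (bond order 0.86), H7-O4 at 0.98 Å (0.79), H3-C3 at 1.90 Å (0.06), O7-H7 at 1.79 Å (0.07). The path goes on beyond the point at 99% of that stretch: the energy there is still 11.3 kcal/mol above the minimum at the product end of the path. The calculation gives a reaction energy of 11.0 kcal/mol at B3LYP-D3(BJ)/def2-SVP in the gas phase, in electronic energy, between the minima at the two ends of the path.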